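Student: How high is the barrier when the allyl group of `[CH2:7]=[CH:8][CH2:11][O:2][c:1]1cc[cH:10][c:4](Cl)[cH:5]1` moves onto the ring carbon next to chlorine through a boat, and what does the transition state look like?

Tutor: Let me start with somebody who saw only the structures. The forecaster thought at once of a shift in which a ring of six atoms rearranges with no intermediate. Those atoms are O2, C1, C5, C7, C8 and C11, and the reaction reads `Cl[c:4]1[cH:10]cc[c:1]([O:2][CH2:11][CH:8]=[CH2:7])[cH:5]1>>Cl[C:4]1=[CH:10]C=C[C:1](=[O:2])[C@H:5]1[CH2:7][CH:8]=[CH2:11]`. In the drawn structures O2-C11 breaks and C5-C7 forms, so the allyl group ends up attached through its former terminal carbon C7. The product is `[CH2:11]=[CH:8][CH2:7][C@@H:5]1[C:1](=[O:2])C=C[CH:10]=[C:4]1Cl`, with a ketone at C1.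

From there the forecaster reasoned about the chlorine on C4, the neighbour of C5. It thought that the chlorine would pull electron density from the ring and make C5 a slightly poorer partner for the new bond. The boat arrangement was expected to cost more than a chair, so the forecaster would put the barrier above its guess for a chair. The forecaster reasoned that the product gives up the ring's cyclic conjugation, so the step should run uphill and the transition state should shift somewhat toward the product. Even so, it thought that the forming bond would still be long and that the breaking bond would be only moderately stretched. The position of the transition state was guessed to be central.

Now to what the calculation gives, beginning with geometry. The saddle point has a boat shape and shows 2.26 Å for C5-C7 and 2.18 Å for O2-C11 at the transition state. For scale, the path has O2-C11 measuring 1.42 Å at the reactant end of the path and C5-C7 measuring 1.57 Å at the product end of the path. To say how far each bond has come we need a measure: the charges are IAO charges and the bond orders are of Wiberg's kind, in the IAO basis, at B3LYP-D3(BJ)/def2-SVP. By that measure, C5-C7 stands at 36% of its change in bond order at the transition state, and O2-C11 stands at 72% of its change in bond order. On the sequence, along the path O2-C11 changes before C5-C7. As for the course as a whole, the path runs in one stage.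

Then the energies, with the convention stated once: what follows is electronic energy at M06-2X/def2-TZVP on geometries from B3LYP-D3(BJ)/def2-SVP in the gas phase wherever nothing else is named, with each barrier counted from the reactant at its lowest located minimum. The calculation gives a 44.9 kcal/mol barrier in electronic energy above the reactant at its lowest located minimum at M06-2X/def2-TZVP//B3LYP-D3(BJ)/def2-SVP in the gas phase. For the balance between the two sides it gives a reaction energy of 10.6 kcal/mol in electronic energy between the separate, relaxed molecules of the two sides at M06-2X/def2-TZVP//B3LYP-D3(BJ)/def2-SVP in the gas phase. The choice of method matters for the number you quote: on this one geometry the barrier in electronic energy above the reactant at its lowest located minimum in the gas phase comes to 36.5 kcal/mol at B3LYP-D3(BJ)/def2-SVP, 34.5 kcal/mol at B3LYP-D3(BJ)/def2-TZVP, 46.8 kcal/mol at M06-2X/def2-SVP, 45.9 kcal/mol at ωB97M-V/def2-SVP and 44.9 kcal/mol at M06-2X/def2-TZVP.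

With that in hand we can go through the guesses one at a time. On the new carbon-carbon bond: the blind forecast of 2.25 Å for C5-C7 at the transition state came out 0.01 Å too short, which counts as a hit. On the carbon-oxygen bond: the forecast of 1.92 Å for O2-C11 came out 0.26 Å too short. On where the saddle point lies along the path: the blind forecast that the transition state would be central holds: this is a central transition state. On the height of the climb: the blind forecast of 37.0 kcal/mol for the barrier in electronic energy above the reactant at its lowest located minimum at M06-2X/def2-TZVP//B3LYP-D3(BJ)/def2-SVP in the gas phase came out 7.9 kcal/mol too low.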